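In `COC(=O)[c:6]1[n:11][n:4][cH:5][n:2][n:10]1` an ester group sits on C6, and C5 across the ring carries a lone hydrogen; each of these two carbons has a nitrogen on either side. In `[CH:3]#[C:8]c1cccs1` a thiophene ring sits on C8, and C3 at the end of the triple bond carries a hydrogen. Drawn with the atoms labelled, the step reads `COC(=O)[c:6]1[n:11][n:4][cH:5][n:2][n:10]1.c1csc([C:8]#[CH:3])c1>>COC(=O)[C@@:6]12[N:11]=[N:4][C@@H:5]([N:2]=[N:10]1)[C:8](c1cccs1)=[CH:3]2`.

As drawn, from left to right, this step is a Diels-Alder reaction of an azine with an alkyne.

On paper, C6-C3 forms and C5-C8 forms. C3-C8 ends up as a double bond in the product. N10-N2 and N11-N4 each rise to a double bond, while C6-N10, C6-N11, N2-C5 and N4-C5 each drop to a single bond. All four nitrogens stay in the product.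

From these structures the forecaster reasoned that bending the linear alkyne carbons should cost energy. It reasoned that the ester group and the thienyl ring should lower the barrier. The forecaster thought strong carbon-carbon bonds and a conjugated alkene should outweigh the lost heteroring. The product should lie clearly below the separated molecules.

Now for the height of the climb. Energies are given in electronic energy at ωB97M-V/def2-TZVP//B3LYP-D3(BJ)/def2-SVP in the gas phase and a barrier is counted from the separated molecules, unless something else is named. The calculation finds a 15.7 kcal/mol barrier above the separated molecules, in electronic energy at ωB97M-V/def2-TZVP//B3LYP-D3(BJ)/def2-SVP in the gas phase. The blind forecast of 19.0 kcal/mol for the barrier in electronic energy above the separated molecules at ωB97M-V/def2-TZVP//B3LYP-D3(BJ)/def2-SVP in the gas phase was 3.3 kcal/mol too high.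

That figure is bare electronic energy, and the same saddle point carries other figures in other kinds of energy. Next comes a 16.2 kcal/mol barrier above the separated molecules, in electronic energy with zero-point energy at ωB97M-V/def2-TZVP//B3LYP-D3(BJ)/def2-SVP in the gas phase. Enthalpy gives a 15.8 kcal/mol barrier above the separated molecules, in enthalpy at ωB97M-V/def2-TZVP//B3LYP-D3(BJ)/def2-SVP in the gas phase. Free energy brings a 29.3 kcal/mol barrier above the separated molecules, in free energy (harmonic, 1 atm) at ωB97M-V/def2-TZVP//B3LYP-D3(BJ)/def2-SVP in the gas phase. Low modes handled after Grimme give a 30.4 kcal/mol barrier above the separated molecules, in free energy (low modes after Grimme, 1 atm) at ωB97M-V/def2-TZVP//B3LYP-D3(BJ)/def2-SVP in the gas phase.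

The standard state is the fixed concentration or pressure of each species to which a free energy is referred; for dissolved molecules it is a concentration. On that footing the harmonic treatment gives a 27.4 kcal/mol barrier above the separated molecules, in free energy (harmonic, 1 M) at ωB97M-V/def2-TZVP//B3LYP-D3(BJ)/def2-SVP in the gas phase. The low-mode version of that figure is a 28.5 kcal/mol barrier above the separated molecules, in free energy (low modes after Grimme, 1 M) at ωB97M-V/def2-TZVP//B3LYP-D3(BJ)/def2-SVP in the gas phase.

A chemist should also ask what the choice of method does on unchanged geometries. Side by side, the barrier in electronic energy above the separated molecules in the gas phase, always with the saddle point and the minima on both sides as optimised at B3LYP-D3(BJ)/def2-SVP, comes to 9.9 kcal/mol at B3LYP-D3(BJ)/def2-SVP, 8.4 kcal/mol at B3LYP-D3(BJ)/6-31G(d), 14.3 kcal/mol at M06-2X/6-311+G(d,p), 13.3 kcal/mol at M06-2X/6-31G(d) and 15.7 kcal/mol at ωB97M-V/def2-TZVP. One by one, set against B3LYP-D3(BJ)/def2-SVP, B3LYP-D3(BJ)/6-31G(d)//B3LYP-D3(BJ)/def2-SVP lowers the barrier, counted from the separated molecules, by 1.5 kcal/mol; both barriers are in electronic energy in the gas phase. Next, set against B3LYP-D3(BJ)/def2-SVP, M06-2X/6-31G(d)//B3LYP-D3(BJ)/def2-SVP raises the barrier, counted from the separated molecules, by 3.4 kcal/mol; both barriers are in electronic energy in the gas phase. Likewise, set against B3LYP-D3(BJ)/def2-SVP, M06-2X/6-311+G(d,p)//B3LYP-D3(BJ)/def2-SVP raises the barrier, counted from the separated molecules, by 4.4 kcal/mol; both barriers are in electronic energy in the gas phase.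

Solvent comes last. For the polar solvent, the barrier, counted from the separated molecules, rises by 3.4 kcal/mol on the way from the gas phase into a conductor-like polarizable continuum model of acetonitrile, at B3LYP-D3(BJ)/def2-SVP, in electronic energy, and the barrier, counted from the separated molecules, rises by 5.6 kcal/mol on the way from the gas phase into the SMD (solvation model based on density) continuum model of acetonitrile, at B3LYP-D3(BJ)/def2-SVP, in electronic energy. For the second solvent, the barrier, counted from the separated molecules, rises by 2.0 kcal/mol on the way from the gas phase into a conductor-like polarizable continuum model of toluene, at B3LYP-D3(BJ)/def2-SVP, in electronic energy, and the barrier, counted from the separated molecules, rises by 4.5 kcal/mol on the way from the gas phase into the SMD (solvation model based on density) continuum model of toluene, at B3LYP-D3(BJ)/def2-SVP, in electronic energy.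

The last question is where the step leads. The minima give a reaction energy that comes to -36.8 kcal/mol between the minima at the two ends of the path, in electronic energy at ωB97M-V/def2-TZVP//B3LYP-D3(BJ)/def2-SVP in the gas phase. The same minima give a reaction energy that comes to -33.6 kcal/mol between the minima at the two ends of the path, in electronic energy at B3LYP-D3(BJ)/def2-SVP in the gas phase. The separate molecules give a reaction energy that comes to -44.7 kcal/mol between the separate, relaxed molecules of the two sides, in electronic energy at ωB97M-V/def2-TZVP//B3LYP-D3(BJ)/def2-SVP in the gas phase. The blind forecast of -30.0 kcal/mol for the reaction energy in electronic energy between the separate, relaxed molecules of the two sides at ωB97M-V/def2-TZVP//B3LYP-D3(BJ)/def2-SVP in the gas phase was 14.7 kcal/mol too high.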